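I start with the drawn structures. The diene is `CO/[CH:8]=[CH:4]/[CH:3]=[CH2:2]`. A methoxy group sits on C8, one terminus of the diene. C2, the other terminus, carries no substituent. C3 and C4 are the inner carbons. The ketone is `C=CC(=O)[CH:6]=[CH2:5]`. C6 is the vinyl carbon joined to the carbonyl carbon, and C5 is the methylene end of that arm. The second vinyl arm carries no label and stays a vinyl arm in every product.

Now the fork. Two new bonds must form, and the diene ends can meet the labelled arm in two ways. In the meta pairing, C2 bonds to C6 and C8 bonds to C5. In the ortho pairing, C2 bonds to C5 and C8 bonds to C6. Either way the reacting atoms form a ring of six atoms at the transition state. C3-C4 rises to a double bond. C2-C3 and C4-C8 drop to a single bond, and C5-C6 drops to a single bond too. Each pairing has an endo and an exo form, all of them with the ketone's carbonyl group s-cis to the reacting C5-C6 double bond. That makes four paths: exo meta, endo meta, exo ortho, endo ortho. Their products, in that order, are `C=CC(=O)[C@@H]1CC=C[C@@H](OC)C1`, `C=CC(=O)[C@H]1CC=C[C@@H](OC)C1`, `C=CC(=O)[C@@H]1CCC=C[C@H]1OC` and `C=CC(=O)[C@@H]1CCC=C[C@@H]1OC`.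

From the structures alone, what should happen? The forecaster reasoned that the methoxy group would push electron density chiefly onto C2. The forecaster thought that the carbonyl group would make C5 the most electrophilic carbon. The forecaster judged that the pairing of C2 with C5 would be the best matched, and that the meta pairing would mismatch the polarizations. The forecaster reasoned that the endo approach would let the developing pi systems interact favourably, and that it would beat the exo approach in each pairing. The forecaster thought that the regiochemical effect would outweigh the endo effect. The forecaster expected that the barriers would rise from endo ortho through exo ortho and endo meta to exo meta.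

Barriers are counted from the separated molecules; unless something else is named they are given in electronic energy, in the gas phase, at ωB97M-V/def2-TZVP//B3LYP-D3(BJ)/def2-SVP. The blind forecast that the barriers would rise in the order the endo ortho path, the exo ortho path, the endo meta path and the exo meta path holds as far as the calculation tells them apart: in rising order of the barrier in electronic energy above the separated molecules at ωB97M-V/def2-TZVP//B3LYP-D3(BJ)/def2-SVP in the gas phase: the endo ortho path, 12.7 kcal/mol; the exo ortho path, 14.3 kcal/mol; the endo meta path, 16.5 kcal/mol, and the exo meta path, 16.7 kcal/mol, about the same.

Now I walk each path to its saddle point and read the two forming bonds. I begin with exo meta. Its saddle point shows lengths of 2.39 Å for C2-C6 and 2.08 Å for C8-C5 at the transition state of the exo meta path. How far have those bonds come? Bond orders are Wiberg bond orders in the IAO basis, at B3LYP-D3(BJ)/def2-SVP. C2-C6 has covered 30% of the way to its product bond order at the transition state of the exo meta path, and C8-C5 has covered 44% of the way to its product bond order.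

Same pairing, endo form. This saddle point shows lengths of 2.32 Å for C2-C6 and 2.09 Å for C8-C5 at the transition state of the endo meta path. C2-C6 has covered 31% of the way to its product bond order, and C8-C5 has covered 45% of the way to its product bond order.

Now I switch pairing. C2 meets C5 here, and C8 meets C6. The exo form shows lengths of 2.00 Å for C2-C5 and 2.71 Å for C8-C6 at the transition state of the exo ortho path. C2-C5 has covered 49% of the way to its product bond order, and C8-C6 has covered 17% of the way to its product bond order.

That leaves endo ortho. Its saddle point shows lengths of 2.00 Å for C2-C5 and 2.75 Å for C8-C6 at the transition state of the endo ortho path. C2-C5 has covered 49% of the way to its product bond order, and C8-C6 has covered 13% of the way to its product bond order.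

I set the two ortho forms side by side. The endo ortho path is favoured over the exo ortho path, of the paths computed. The barrier in electronic energy above the separated molecules at ωB97M-V/def2-TZVP//B3LYP-D3(BJ)/def2-SVP in the gas phase of the exo ortho path lies 1.6 kcal/mol above that of the endo ortho path.

I take the meta forms in turn. The barrier in electronic energy above the separated molecules at ωB97M-V/def2-TZVP//B3LYP-D3(BJ)/def2-SVP in the gas phase of the endo meta path lies 3.8 kcal/mol above that of the endo ortho path. The barrier in electronic energy above the separated molecules at ωB97M-V/def2-TZVP//B3LYP-D3(BJ)/def2-SVP in the gas phase of the exo meta path lies 4.0 kcal/mol above that of the endo ortho path.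

What sets the saddle points apart in shape? I go back to the two distances inside each one. C8-C5 at the transition state of the exo meta path, 2.08 Å, is shorter than C2-C6, 2.39 Å, and C8-C5 at the transition state of the endo meta path, 2.09 Å, is shorter than C2-C6, 2.32 Å. On the ortho side, C8-C6 at the transition state of the exo ortho path, 2.71 Å, is longer than C2-C5, 2.00 Å, and C2-C5 at the transition state of the endo ortho path, 2.00 Å, is shorter than C8-C6, 2.75 Å.

How do the two ortho bonds compare by progress? At the transition state of the exo ortho path, C2-C5 is further along than C8-C6, and at the transition state of the endo ortho path, C2-C5 is further along than C8-C6.

Where do the saddle points sit along the path? The transition state is early in all four paths.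

One more set of barriers remains. I read a 10.6 kcal/mol barrier in electronic energy above the separated molecules at B3LYP-D3(BJ)/def2-SVP in the gas phase on the exo meta path. Next stands a 10.5 kcal/mol barrier in electronic energy above the separated molecules at B3LYP-D3(BJ)/def2-SVP in the gas phase on the endo meta path. Then comes a 6.6 kcal/mol barrier in electronic energy above the separated molecules at B3LYP-D3(BJ)/def2-SVP in the gas phase on the exo ortho path. I complete the set with a 5.2 kcal/mol barrier in electronic energy above the separated molecules at B3LYP-D3(BJ)/def2-SVP in the gas phase on the endo ortho path.

The products remain. In rising order of the reaction energy in electronic energy between the separate, relaxed molecules of the two sides at ωB97M-V/def2-TZVP//B3LYP-D3(BJ)/def2-SVP in the gas phase: the exo meta path, -43.2 kcal/mol; the exo ortho path, -42.0 kcal/mol, and the endo meta path, -41.6 kcal/mol, and the endo ortho path, -41.6 kcal/mol, about the same.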